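I start with the ring as drawn: `COC(=O)O[C:8]1=[C:6](C)[CH2:9]S[CH2:5]1`. It has five members, one of them sulfur. C5 and C9 each carry hydrogens, and both are bonded to that sulfur. C6 and C8 share the double bond. C6 carries a methyl group. C8 carries the methoxycarbonyloxy group through its oxygen. The other member is `COc1cccc([C:8]2=[C:6](C)[CH2:9]S[CH2:5]2)c1`, with a 3-methoxyphenyl group on C8 in that place. That is the one change. C8 is bonded to C5, so the varied group stands next to a carbon that loses a hydrogen.

Now I write out the step: `COC(=O)O[C:8]1=[C:6](C)[CH2:9]S[CH2:5]1>>COC(=O)O[c:8]1[c:6](C)[cH:9]s[cH:5]1.[H][H]`. C5-H5 breaks, H9-C9 breaks, and H9-H5 forms. C8-C5 and C9-C6 each rise to a double bond, C6-C8 drops to a single bond, and the ring ends as a thiophene.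

What should the group on C8 do? The forecaster reasoned that the 3-methoxyphenyl group would stabilise reactant and product alike and would do little to the transition state. It reasoned that the carbonate oxygen would be a moderate donor into the C6-C8 pi bond. It thought that this donor would make the pi system a better partner for the two breaking carbon-hydrogen bonds. The forecaster expected the methoxycarbonyloxy member to have the lower barrier. It expected the difference to be small because it mistakenly took the substituent to be remote from the breaking bonds, though the group stands on C8, next to C5-H5.

Unless the sentence names something else, read every energy as electronic energy at ωB97M-V/def2-TZVP on geometries from B3LYP-D3(BJ)/def2-SVP in the gas phase and every barrier as measured from the reactant at its lowest located minimum. The blind forecast that the methoxycarbonyloxy member would have the lower barrier does not hold: the barrier in electronic energy above the reactant at its lowest located minimum at ωB97M-V/def2-TZVP//B3LYP-D3(BJ)/def2-SVP in the gas phase for the methoxycarbonyloxy member, 65.5 kcal/mol, is higher than that for the 3-methoxyphenyl member, 62.9 kcal/mol. On the size of the gap, the blind forecast of 1.5 kcal/mol for the gap by which the methoxycarbonyloxy member would lie below the other, both barriers taken in electronic energy above the reactant at its lowest located minimum at ωB97M-V/def2-TZVP//B3LYP-D3(BJ)/def2-SVP in the gas phase, came out 4.1 kcal/mol too large. Set side by side in the calculation, the barrier in electronic energy above the reactant at its lowest located minimum at ωB97M-V/def2-TZVP//B3LYP-D3(BJ)/def2-SVP in the gas phase of the 3-methoxyphenyl member lies 2.6 kcal/mol below that of the methoxycarbonyloxy member.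

Now I look inside each transition state, one bond at a time. By bond order is meant the Wiberg bond order in the IAO basis, at B3LYP-D3(BJ)/def2-SVP. The group stands on C8, and C8 is bonded to C5. The bond I ask about next is C5-H5, with H9-C9 as its counterpart across the sulfur. C5-H5 and H9-C9 are about equally far along at the transition state of the methoxycarbonyloxy member. I turn to the other member and ask the same thing. At the transition state of the 3-methoxyphenyl member, H9-C9 and C5-H5 are about equally far along.

That leaves H9-H5, the one bond that forms, and the evenness of the whole change. The two members are about the same in the mean share of their change in bond order that the three forming and breaking bonds have made, the share of its change in bond order that H9-H5 has made, the share of its change in bond order that H9-C9 has made, the share of its change in bond order that C5-H5 has made and the synchronicity, all at the transition state.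

Where on the path does the saddle point stand? The transition state is central in both members.

And where does the step end, with the thiophene and the hydrogen molecule apart? The reaction energy in electronic energy between the separate, relaxed molecules of the two sides at ωB97M-V/def2-TZVP//B3LYP-D3(BJ)/def2-SVP in the gas phase for the methoxycarbonyloxy member, 18.3 kcal/mol, is higher than that for the 3-methoxyphenyl member, 16.6 kcal/mol.

I go back to the barriers once more, now with the method that gave the geometries. The barrier in electronic energy above the reactant at its lowest located minimum at B3LYP-D3(BJ)/def2-SVP in the gas phase for the methoxycarbonyloxy member, 61.9 kcal/mol, is higher than that for the 3-methoxyphenyl member, 59.6 kcal/mol.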